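Two rings fused along a shared edge make the core of this one: a benzene ring and a pyrimidine ring, with the pyrimidine ring carrying a pair of amino groups. A separate phenyl ring sits out at the tail of a chain. Here is the whole thing: `c1c(Cl)ccc(C[CH2:2][C:6](=[O:7])[NH:1][c:4]2ccc3nc(N)nc(N)c3[c:5]2Cl)c1`.

What happens here is a rotation about the carbon-nitrogen bond of an N-aryl amide. Start with what hangs on that bond. The amide nitrogen N1 holds H1, the ring carbon C4 and the carbonyl carbon C6, while C6 holds O7 and the chain carbon C2. From C2 the chain runs through a further methylene to the phenyl ring, which has a chlorine para to the chain. The origin of the structures and energies is a neural network potential, OrbMol v2. Back at the core, C4 has C5 as a neighbour, and C5 bears a chlorine, which puts that halogen beside the amide nitrogen on the ring. The other neighbour of C4 bears a hydrogen.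

The drawing leaves me with some questions. Which group faces O7 at each end of the turn? What happens to C6-N1 on the way over? Does N1 keep its bonds in one plane, and does the ring stay put about C4-N1? What does the crossing cost?

Take the sides of the amide. At the start H1 stands on the side of O7, and at the end C4 does. The torsion O7-C6-N1-H1 runs from about 0° through 50° at the transition state to about 170°. The torsion O7-C6-N1-C4 goes from about 175° through -78° at the saddle point to about 10°. At the transition state both groups on N1 lean toward O7, one on each face of the carbonyl plane.

Now the bonds around the carbonyl carbon. At the transition state C6-N1 is 1.45 Å; it is 1.37 Å at the start and 1.37 Å at the end. At the saddle point C6-O7 is 1.20 Å; it is 1.22 Å at the start and 1.21 Å at the end. C6-C2 goes from 1.52 Å at the start to 1.51 Å at the saddle and to 1.51 Å at the end.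

Then the nitrogen and its ring. At the transition state the sum of the three bond angles at N1 comes to about 340°; it is 360° at the start and 356° at the end. A turn about C4-N1 comes with the motion. The departure from flat about C4-N1 runs from about 85° through about 35° at the saddle to about 75°.

Now the energies. Barriers start from the starting form, in gas-phase electronic energy, if nothing else is said. Getting over takes a climb of 19.8 kcal/mol in electronic energy to the saddle point. The barrier comes from one starting conformer. The thermal bookkeeping gives 19.7 kcal/mol as the free energy of activation at 298 K and one atmosphere (Grimme's treatment of low modes). The second minimum sits 1.3 kcal/mol above the first in electronic energy. The end form then faces a barrier of 18.5 kcal/mol in electronic energy for the way back. In free energy at 298 K the end lies at 1.4 kcal/mol against the start. OrbMol v2 was fitted to ωB97M-V in def2-TZVPD. One margin note on the nitrogen goes here. Just one of the two ways over the top was calculated.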